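At the reactant end of the path, every bond stands as drawn, and the drawing is all a sceptic can trust so far. The reaction as drawn is `COc1c[c:9](=[O:8])[nH:2]cn1.[OH2:5]>>COc1c[c:9]([OH:8])[n:2]cn1.[OH2:5]`. On the left stands a six-membered ring with two nitrogen atoms. One ring carbon carries a methoxy group. C9 carries O8 by a double bond and is bonded to N2, and N2 holds H2. The second reactant is one water molecule, whose O5 holds H5. On the right N2 holds no hydrogen, O8 holds the former H5, and O5 holds the former H2. So H2-O5 forms, O8-H5 forms, H2-N2 breaks and O5-H5 breaks. C9-O8 drops to a single bond. O5 gives up H5 and takes H2, so the water comes out as water again, with a different hydrogen on it.

As drawn, from left to right, this step is a tautomerisation by a 1,3-proton shift over one relay molecule.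

The sceptic's checks stay on these atoms: N2, C9, O8, O5, H2 and H5. A drawing carries bonds; heights and distances have to come from a calculation, whose terms come first. Energies are given in electronic energy at B3LYP-D3(BJ)/ma-def2-SVP (with p functions on hydrogen) in a conductor-like polarizable continuum model of water and a barrier is counted from the complex of the two partners, unless something else is named; the geometries were optimised in that medium too. Charges are IAO charges and bond orders are Wiberg bond orders in the IAO basis.

Take the two hydrogens that change partners. Where do H2 and H5 stand at the low end of the climb? 6% of the way along the stretch of the path in which the bonds change, the electronic energy at B3LYP-D3(BJ)/ma-def2-SVP (with p functions on hydrogen) in a conductor-like polarizable continuum model of water lies 1.7 kcal/mol above the complex of the two partners; H2-O5 measures 1.73 Å (bond order 0.11), O8-H5 measures 1.66 Å (0.14), H2-N2 measures 1.04 Å (0.77), O5-H5 measures 0.99 Å (0.73).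

One point is one point, and the top of the path remains to be located. Where does the transition state lie? The transition state is reached at 53% of the stretch of the path in which the bonds change. How high does the climb go? The calculation puts the climb at a 15.4 kcal/mol barrier in electronic energy above the complex of the two partners at B3LYP-D3(BJ)/ma-def2-SVP (with p functions on hydrogen) in a conductor-like polarizable continuum model of water. Beside it stands a 16.2 kcal/mol barrier in electronic energy above the complex of the two partners at ωB97M-V/def2-TZVP//B3LYP-D3(BJ)/ma-def2-SVP (with p functions on hydrogen) in a conductor-like polarizable continuum model of water.

Next comes H5, which O5 must hand over to O8. Do O8-H5 and O5-H5 change one after the other, or together? Along the path O8-H5 and O5-H5 change together.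

Past the transition state the same atoms deserve a second check. Which atoms hold H2 and H5 by then? 75% of the way along the stretch of the path in which the bonds change, the electronic energy at B3LYP-D3(BJ)/ma-def2-SVP (with p functions on hydrogen) in a conductor-like polarizable continuum model of water lies 8.2 kcal/mol above the complex of the two partners; H2-O5 measures 1.01 Å (bond order 0.67), O8-H5 measures 1.02 Å (0.65), H2-N2 measures 1.60 Å (0.20), O5-H5 measures 1.49 Å (0.21). From the point at 75% of that stretch the energy has 3.5 kcal/mol yet to fall to the minimum at the product end of the path. The balance of the step is a 4.7 kcal/mol reaction energy in electronic energy between the minima at the two ends of the path at B3LYP-D3(BJ)/ma-def2-SVP (with p functions on hydrogen) in a conductor-like polarizable continuum model of water.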